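`[H]/[N:9]=[C:3](\O)[CH:1](O)[NH2:4]`

In the reactant, C3 bears a hydroxyl group and a double bond to N9, and N9 carries one hydrogen. Its neighbour C1 bears a second hydroxyl group, one hydrogen and the amino group N4. The step as drawn is `[H]/[N:9]=[C:3](\O)[CH:1](O)[NH2:4]>>O[C:3]1([NH2:4])[NH:9][CH:1]1O`. In the product N4 stands on C3, while N9 is bonded to both C1 and C3. These three atoms, C1, C3 and N9, make up a three-membered ring, and both hydroxyl groups stay on their carbons. So C3-N4 and C1-N9 form as new bonds, C1-N4 breaks, and C3-N9 drops to a single bond. The amino group thus passes from C1 to C3. At the saddle point the reacting atoms form a ring of four atoms.

This saddle point and the minima on both sides were optimised at B3LYP-D3(BJ)/def2-SVP in the gas phase. The other levels are single points on those structures. How high does the saddle point stand above the reactant end of the path? How far does that number differ from level to level? And how much energy lies between the two ends?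

Barriers are counted from the minimum at the reactant end of the path; unless something else is named they are given in electronic energy, in the gas phase, at B3LYP-D3(BJ)/def2-SVP. The single point at B3LYP/def2-SVP leaves out the dispersion term of the geometry's own level: at B3LYP-D3(BJ)/def2-SVP, in electronic energy, the D3(BJ) dispersion term moves the barrier, counted from the minimum at the reactant end of the path, by 0.1 kcal/mol, which counts as about the same. A single point with another functional and another basis set stands next: set against B3LYP-D3(BJ)/def2-SVP, M06-2X/def2-TZVP//B3LYP-D3(BJ)/def2-SVP moves the barrier, counted from the minimum at the reactant end of the path, by 0.5 kcal/mol, which counts as about the same, both in electronic energy in the gas phase. One further single point of that kind remains: set against B3LYP-D3(BJ)/def2-SVP, ωB97M-V/def2-TZVP//B3LYP-D3(BJ)/def2-SVP moves the barrier, counted from the minimum at the reactant end of the path, by 0.7 kcal/mol, which counts as about the same, both in electronic energy in the gas phase.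

Now the barriers themselves, for the saddle point with its ring of four atoms: the barrier in electronic energy above the minimum at the reactant end of the path in the gas phase, always with the saddle point and the minima on both sides as optimised at B3LYP-D3(BJ)/def2-SVP, comes to 90.9 kcal/mol at B3LYP-D3(BJ)/def2-SVP, 90.8 kcal/mol at B3LYP/def2-SVP, 91.4 kcal/mol at M06-2X/def2-TZVP and 90.2 kcal/mol at ωB97M-V/def2-TZVP.

What remains is the energy between reactant and product. The calculation on the optimised minima yields a reaction energy of 30.9 kcal/mol in electronic energy between the minima at the two ends of the path at B3LYP-D3(BJ)/def2-SVP in the gas phase. The single point that leaves out the dispersion term yields a reaction energy of 30.4 kcal/mol in electronic energy between the minima at the two ends of the path at B3LYP/def2-SVP//B3LYP-D3(BJ)/def2-SVP in the gas phase. The two remaining single points yield a reaction energy of 26.9 kcal/mol in electronic energy between the minima at the two ends of the path at M06-2X/def2-TZVP//B3LYP-D3(BJ)/def2-SVP in the gas phase and a reaction energy of 28.7 kcal/mol in electronic energy between the minima at the two ends of the path at ωB97M-V/def2-TZVP//B3LYP-D3(BJ)/def2-SVP in the gas phase.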